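Notes to self on the amidine fragmentation. What the forecaster could see: the drawn structures, the list of bonds that change, the level and the medium. What it could not see: any number from the calculation. Everything in the next paragraph is therefore reasoning from the drawing alone.

The drawing first. The reactant is `[H]/N=[C:3](\N)[CH2:2][CH:5](C)[NH2:8]`. The amidine carbon C3 is bonded to the methylene carbon C2. C2 is bonded to C5, and C5 carries a methyl group and the amine nitrogen N8. The products are `C[CH:5]=[CH2:2]` and `N=[C:3](N)[NH2:8]`. To get there, C3-N8 forms, C2-C3 breaks and C5-N8 breaks, and C5-C2 rises to a double bond. The reacting atoms C3, C2, C5 and N8 form a ring of four atoms at the transition state. No hydrogen moves in the drawn change.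

Now the forecast. The forecaster reasoned that a closed-shell four-center exchange of sigma bonds should be strongly disfavored, so the barrier would be high. It reasoned that polarity should soften this. The forecaster pictured C3 as an electrophilic carbon and N8 as a nucleophilic amine, so that the new bond to nitrogen could develop like an intramolecular addition. The forecaster thought the methyl group on C5 should help a little as N8 departs. On these arguments it expected a barrier above that of a simple retro-ene step but still tempered by the polarity. For the geometry, the forecaster expected C3-N8 to be substantially made yet still stretched at the saddle point, and it expected C5-N8 to be clearly elongated. The forecaster judged that both products would be stable enough to leave the overall energy near balance or somewhat unfavourable, and it concluded that the transition state should be central.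

On to the computed geometry, one bond at a time. For the new bond to nitrogen, the optimised saddle point has C3-N8 at 1.51 Å at the transition state, and the same bond ends as C3-N8 at 1.39 Å at the product end of the path. The blind forecast of 1.90 Å for C3-N8 at the transition state was 0.39 Å too long. The old bond to nitrogen starts as C5-N8 at 1.47 Å at the reactant end of the path, and the saddle point shows C5-N8 at 1.70 Å at the transition state. On that distance: the forecast of 2.05 Å for C5-N8 was 0.35 Å too long. The carbon-carbon bond to the amidine begins as C2-C3 at 1.51 Å at the reactant end of the path and is found as C2-C3 at 2.26 Å at the transition state.

Before using bond orders I need the convention: the charges are IAO charges and the bond orders are of Wiberg's kind, in the IAO basis, at B3LYP-D3(BJ)/def2-SVP. For the two bonds to nitrogen, C3-N8 has covered 77% of the way to its product bond order at the transition state, while C5-N8 has covered 34% of the way to its product bond order. For the carbon-carbon bond, C2-C3 has covered 71% of the way to its product bond order. The future alkene bond shows a C5-C2 bond order of 1.19. Charges, always in pairs with the reactant value: C2 goes from a charge of -0.26 e on C2 at the reactant end of the path to a charge of -0.58 e on C2 at the transition state. N8 goes from a charge of -0.56 e on N8 at the reactant end of the path to a charge of -0.30 e on N8 at the transition state. As for the course of the path, the path has a single stage, and along the path C3-N8 changes before C5-N8. Averaging over the bonds, the three forming and breaking bonds have made 61% of their change in bond order on average at the transition state. Where the saddle point sits on the path: the blind forecast that the transition state would be central does not hold: this is a late transition state.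

Last, the energies, and the convention for them: unless something else is named, an energy here is an electronic energy at M06-2X/def2-TZVP on geometries from B3LYP-D3(BJ)/def2-SVP in the gas phase, and a barrier is counted from the minimum at the reactant end of the path. Between reactant and products the calculation finds a reaction energy of 13.3 kcal/mol in electronic energy between the minima at the two ends of the path at M06-2X/def2-TZVP//B3LYP-D3(BJ)/def2-SVP in the gas phase. The climb to the four-membered saddle point comes out as a barrier in electronic energy above the minimum at the reactant end of the path at M06-2X/def2-TZVP//B3LYP-D3(BJ)/def2-SVP in the gas phase that comes to 77.7 kcal/mol. The blind forecast of 54.0 kcal/mol for the barrier in electronic energy above the minimum at the reactant end of the path at M06-2X/def2-TZVP//B3LYP-D3(BJ)/def2-SVP in the gas phase was 23.7 kcal/mol too low.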